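`C[S@H+:7][Si-:9](c1ccccc1)c1ccccc1`

The bonds at stake are S7-H7 and Si9-H7, in `C[S@H+:7][Si-:9](c1ccccc1)c1ccccc1>>C[S:7][SiH:9](c1ccccc1)c1ccccc1`: S7-H7 breaks and Si9-H7 forms. As drawn, from left to right, this step is a shift of a hydrogen from sulfur to silicon in the Lewis adduct of a silylene with a single thiol molecule, the second half of the insertion into the S-H bond, computed in the gas phase. What can be read from the drawing alone? On the left, S7 carries a methyl group, H7 and Si9, with a formal plus charge, while Si9 carries two phenyl groups and a formal minus charge. On the right both formal charges are gone, the former H7 is bonded to Si9, and S7 keeps its methyl group. Sulfur and silicon stay joined on both sides of the arrow.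

One hydrogen moves between two neighbouring atoms, and the drawing says nothing about what that move costs. A sceptic has to ask three things before accepting any figure called the barrier. How high is the saddle point? Counted from which minimum? And how far does the figure depend on the method used for the energy, with the geometries left alone?

The terms of the count need stating: the level is ωB97M-V/def2-TZVP//B3LYP-D3(BJ)/def2-SVP in the gas phase, the energies are given in electronic energy and a barrier is counted from the reactant at its lowest located minimum, unless something else is named. On those terms the climb comes out as a barrier of 16.1 kcal/mol at ωB97M-V/def2-TZVP//B3LYP-D3(BJ)/def2-SVP in the gas phase, in electronic energy, above the reactant at its lowest located minimum.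

Does the path begin at that same minimum? A number means little until its zero is named. The same saddle point also carries a barrier of 15.5 kcal/mol at ωB97M-V/def2-TZVP//B3LYP-D3(BJ)/def2-SVP in the gas phase, in electronic energy, above the minimum at the reactant end of the path.

That leaves the energy method. The geometries now stay fixed, and the energy evaluation alone changes. Side by side, with the saddle point and the minima on both sides kept as optimised at B3LYP-D3(BJ)/def2-SVP, the barrier in electronic energy above the reactant at its lowest located minimum in the gas phase comes to 13.2 kcal/mol at B3LYP-D3(BJ)/def2-SVP, 14.1 kcal/mol at B3LYP-D3(BJ)/6-31G(d), 16.2 kcal/mol at M06-2X/6-311+G(d,p), 14.1 kcal/mol at ωB97X-D/def2-TZVP and 16.1 kcal/mol at ωB97M-V/def2-TZVP.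

Each figure still has to be set against the one from the geometry's own method. Taking the alternatives in turn, with B3LYP-D3(BJ)/def2-SVP as the reference, B3LYP-D3(BJ)/6-31G(d)//B3LYP-D3(BJ)/def2-SVP moves the barrier, counted from the reactant at its lowest located minimum, by no more than 0.9 kcal/mol, in electronic energy in the gas phase: the two values count as about the same. Next, with B3LYP-D3(BJ)/def2-SVP as the reference, M06-2X/6-311+G(d,p)//B3LYP-D3(BJ)/def2-SVP gives a barrier, counted from the reactant at its lowest located minimum, that is 3.0 kcal/mol higher, in electronic energy in the gas phase. Then, with B3LYP-D3(BJ)/def2-SVP as the reference, ωB97X-D/def2-TZVP//B3LYP-D3(BJ)/def2-SVP moves the barrier, counted from the reactant at its lowest located minimum, by no more than 0.9 kcal/mol, in electronic energy in the gas phase: the two values count as about the same. Which of them is right is a question these figures leave open.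

One question remains: where does the step lead? The step shows a -50.3 kcal/mol reaction energy at ωB97M-V/def2-TZVP//B3LYP-D3(BJ)/def2-SVP in the gas phase, in electronic energy, between the minima at the two ends of the path. It also shows a -47.8 kcal/mol reaction energy at B3LYP-D3(BJ)/def2-SVP in the gas phase, in electronic energy, between the minima at the two ends of the path.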